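The bonds to be made in `C1CC1[N+:8](=[CH2:7])[O-:5].FC(F)[C:6]#[CH:4]>>FC(F)[C:6]1=[CH:4][O:5][N:8](C2CC2)[CH2:7]1` are C7-C6 and O5-C4. C7-N8 drops to a single bond, C6-C4 drops to a double bond, and the ring of the drawn product has five atoms: C6, C4, O5, N8 and C7. The partner `[CH2:7]=[N+:8]([O-:5])C1CC1`, with its cyclopropyl group on N8, stays the same in both reactions. The other partner carries the change: `[CH:4]#[C:6]C(F)F` bears a difluoromethyl group on C6, and `[CH:4]#[C:6]C1OCCO1` bears a 1,3-dioxolan-2-yl group on that same atom. The varied group stands directly on an atom that gains a new bond, whereas C4, at the other end of the triple bond, bears hydrogen in both partners. What does this one change do to the barrier? How far has each new bond come at the transition state, and where does the step end?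

The level is ωB97M-V/def2-TZVP//B3LYP-D3(BJ)/def2-SVP in the gas phase, the energies are given in electronic energy and a barrier is counted from the complex of the two partners, unless something else is named. For the barrier itself, going from the difluoromethyl member to the 1,3-dioxolan-2-yl member raises the barrier in electronic energy above the complex of the two partners at ωB97M-V/def2-TZVP//B3LYP-D3(BJ)/def2-SVP in the gas phase by 1.9 kcal/mol, from 15.3 kcal/mol to 17.2 kcal/mol.

The transition state of each member comes next. The bond orders are of Wiberg's kind, in the IAO basis and the charges are IAO charges, at B3LYP-D3(BJ)/def2-SVP. The group stands on C6, and the first question concerns the bond that this atom receives: has C7-C6 come further than O5-C4, the new bond at the carbon bearing hydrogen? At the transition state of the difluoromethyl member, C7-C6 and O5-C4 are about equally far along, and C7-C6 and O5-C4 are about equally far along at the transition state of the 1,3-dioxolan-2-yl member. Along the whole path, the transition state is early in both members. The two members are about the same in the C7-C6 distance, the O5-C4 distance, the charge on C7, the charge on O5 and the charge on C6, all at the transition state. At C4, the atom that takes up O5, the calculation places a charge of -0.12 e on C4 at the transition state of the difluoromethyl member and a charge of -0.14 e on C4 at the transition state of the 1,3-dioxolan-2-yl member.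

Where does the step end? The reaction energy in electronic energy between the minima at the two ends of the path at ωB97M-V/def2-TZVP//B3LYP-D3(BJ)/def2-SVP in the gas phase for the difluoromethyl member, -47.1 kcal/mol, and that for the 1,3-dioxolan-2-yl member, -46.3 kcal/mol, are about the same.

The barriers can also be read from the energies of the geometry calculation itself. The difluoromethyl member has a barrier for the difluoromethyl member of 12.6 kcal/mol in electronic energy above the complex of the two partners at B3LYP-D3(BJ)/def2-SVP in the gas phase. The 1,3-dioxolan-2-yl member has a barrier for the 1,3-dioxolan-2-yl member of 13.6 kcal/mol in electronic energy above the complex of the two partners at B3LYP-D3(BJ)/def2-SVP in the gas phase.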